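What stays the same in both reactions is the partner `[CH2:5]=[S:4]` and the set of atoms that react. The hydrogen member runs as `[CH:8]#[N+:9][O-:3].[CH2:5]=[S:4]>>[CH:8]1=[N:9][O:3][CH2:5][S:4]1`. The chloro member starts from `Cl[C:8]#[N+:9][O-:3]` and meets the same partner. In each reaction C8-S4 and O3-C5 are the new bonds, S4-C5 drops to a single bond, C8-N9 drops from a triple to a double bond, and a ring of five atoms closes in the product. One thing differs: the group on C8. That atom gains a bond, so the change sits directly on the reacting atoms and is no distant substituent.

What has to be known before anything can be said about the group? Does it touch the barrier at all, and in which direction? Do the two new bonds stand differently at the saddle point once chlorine is on C8? Does the charge on C8 differ? And where does each step end?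

The barrier needs a stated convention: barriers are counted from the separated molecules; unless something else is named they are given in electronic energy, in the gas phase, at ωB97M-V/def2-TZVP//B3LYP-D3(BJ)/def2-SVP. On that footing, going from the hydrogen member to the chloro member lowers the barrier in electronic energy above the separated molecules at ωB97M-V/def2-TZVP//B3LYP-D3(BJ)/def2-SVP in the gas phase by 3.5 kcal/mol, from 3.4 kcal/mol to -0.1 kcal/mol.

A barrier alone leaves the saddle points unseen, and looking at them needs two more definitions: by bond order is meant the Wiberg bond order in the IAO basis, by charge the IAO charge, at B3LYP-D3(BJ)/def2-SVP. The group stands on C8. The bond to ask about is then C8-S4, with O3-C5 beside it. Does the new bond at the substituted carbon stand apart from its partner? At the transition state of the chloro member, C8-S4 and O3-C5 are about equally far along.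

How far have the two bonds come in each member? The mean share of their change in bond order that the two forming bonds have made at the transition state of the hydrogen member, 23%, is larger than that at the transition state of the chloro member, 16%. Where does that place the saddle point on the path? For this, the calculation finds that the transition state is early in both members.

What charge does the substituted carbon carry at that point? The charge on C8 at the transition state of the hydrogen member, -0.13 e, is more negative than that at the transition state of the chloro member, -0.06 e. The remaining reacting atoms and the evenness of the bond changes still need checking: the two members are about the same in the charge on O3, the charge on S4, the charge on C5 and the synchronicity, all at the transition state.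

Where does each step end, once the ring has closed? The reaction energy in electronic energy between the separate, relaxed molecules of the two sides at ωB97M-V/def2-TZVP//B3LYP-D3(BJ)/def2-SVP in the gas phase for the chloro member, -59.0 kcal/mol, is lower than that for the hydrogen member, -49.9 kcal/mol.

One last question remains for a careful reader: what do the same two saddle points give at the level used for the geometries? The barrier in electronic energy above the separated molecules at B3LYP-D3(BJ)/def2-SVP in the gas phase for the chloro member, -3.7 kcal/mol, is lower than that for the hydrogen member, 0.1 kcal/mol.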